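`CC(C)O[C@@H:5]1[C:9](C)=[CH:2][S:7]1>>CC(C)O/[CH:5]=[C:9](\C)[CH:2]=[S:7]`

`C[C:9]1=[CH:2][S:7][C@H:5]1c1cccnc1>>C/[C:9]([CH:2]=[S:7])=[CH:5]\c1cccnc1`

The two reactions drawn here belong to one class: read from left to right, each is a four-electron ring opening of a 2H-thiete.

Both reactions open the same four-membered ring. Its ring atoms are S7, C2, C9 and C5, with a double bond between C2 and C9, a methyl group on C9 and a hydrogen on C2. S7 is joined to C2 and to the saturated carbon C5, and C5 carries one hydrogen and one further group. As drawn, S7-C5 breaks and no bond forms between atoms that were unconnected in the ring. Along the remaining chain, S7-C2 rises to a double bond, C9-C5 rises to a double bond, and C2-C9 drops to a single bond. The one group that is changed stands on C5, an atom of the bond that breaks. In the isopropoxy member it is the isopropoxy group, joined to C5 through its oxygen. In the 3-pyridyl member it is the 3-pyridyl group, joined to C5 through a ring carbon. The products are open chains. Each has a carbon-sulfur double bond between C2 and S7 at one end, then C9 with its methyl group, then a carbon-carbon double bond to C5, which bears the changed group.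

The geometries come from B3LYP-D3(BJ)/def2-SVP for both levels; all barriers here are electronic energies in the gas phase; two barriers that lie 1.0 kcal/mol or less apart count as too close to call; a barrier means, for both members, the height above the reactant at its lowest located minimum.

At B3LYP-D3(BJ)/def2-SVP the barrier is 8.8 kcal/mol for the isopropoxy member and 19.2 kcal/mol for the 3-pyridyl member; the gap is 10.4 kcal/mol, and the lower barrier is the isopropoxy member's.

At B3LYP-D3(BJ)/def2-TZVP, the isopropoxy member has a barrier of 9.1 kcal/mol and the 3-pyridyl member one of 18.8 kcal/mol, a gap of 9.7 kcal/mol with the isopropoxy member as the lower.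

The barriers move by +0.3 kcal/mol for the isopropoxy member and by -0.4 kcal/mol for the 3-pyridyl member between B3LYP-D3(BJ)/def2-SVP and B3LYP-D3(BJ)/def2-TZVP: the gap (the 3-pyridyl member's barrier less the isopropoxy member's) goes from +10.4 kcal/mol to +9.7 kcal/mol and so moves by 0.7 kcal/mol.

Across 54 counted pairs of 45 reactions in this class, a single barrier moves by a median of 0.3 kcal/mol, the gap of a pair by a median of 0.3 kcal/mol, signs left aside; eight of ten gaps keep within 0.6 kcal/mol; the order that is called at B3LYP-D3(BJ)/def2-SVP, in 37 pairs, stands at B3LYP-D3(BJ)/def2-TZVP in 34, is turned round in none and is too close to call in 3; this pair is one of those counted.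

As for a further pair of this class, what the gap is at B3LYP-D3(BJ)/def2-SVP serves as the estimate at B3LYP-D3(BJ)/def2-TZVP, and 0.6 kcal/mol is what eight of ten keep within; the barriers themselves move no further in this class: 0.3 kcal/mol in the median against 0.3 kcal/mol; what is counted is how the change of level carries through a pair, not the error of either level.

This pair's gap moves by 0.7 kcal/mol, beyond the 0.6 kcal/mol that eight of ten keep; the order of the two holds, with the isopropoxy member the lower at B3LYP-D3(BJ)/def2-SVP as at B3LYP-D3(BJ)/def2-TZVP.

How often such an estimate holds was counted on some computed cases of the class; for further cases it may hold less often.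

With the geometries unchanged, a better level, ωB97M-V/def2-TZVP, gives barriers of 14.4 kcal/mol for the isopropoxy member and 26.5 kcal/mol for the 3-pyridyl member.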